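What sits on and around the reacting atoms in `CCOC(=O)N(C[CH:7]=[CH2:5])c1c(N)c(F)c(NCc2ccc(C(F)(F)F)cc2)c(C(F)(F)F)[c:8]1>>CCOC(=O)N1C[CH:7][CH2:5][c:8]2c1c(N)c(F)c(NCc1ccc(C(F)(F)F)cc1)c2C(F)(F)F`? C8 is the radical carbon of the benzene ring. One ring neighbour of C8 bears a trifluoromethyl group. The other ring neighbour bears the nitrogen that holds the ethoxycarbonyl group and the allyl group. Further round the ring stand an amino group, a fluorine atom and a benzylamino nitrogen. In the allyl group, C7 is the inner alkene carbon and C5 is the terminal methylene carbon.

The drawing shows a closure of a six-membered ring by an aryl radical at an allyl group.

The drawing tells which bonds have to change. C5-C8 forms, and C5-C7 turns into a single bond. In the product, the radical centre is C7. A drawing gives neither a distance nor an energy, so each has to be asked for in turn.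

What has to be known about the alkene in the reactant? Its bond length gives the reference: the alkene has C5-C7 measuring 1.32 Å at the path's reactant end. How far apart are C5 and C8 at the saddle point, and has the double bond lengthened there? The calculation places C5-C8 measuring 2.35 Å in the transition state, alongside C5-C7 measuring 1.34 Å at the saddle point. What do the same two bonds look like once the new ring is closed? For comparison, the ring has C5-C8 measuring 1.52 Å at the product end of the path, alongside C5-C7 measuring 1.49 Å at the path's product end.

How high is the barrier to this closure, and where does the step finish? For both questions, values are gas-phase electronic energy, measured from the reactant-side minimum. Both geometries and energies were obtained with OrbMol v2, which is a neural network potential. The calculation returns a 3.0 kcal/mol barrier. The step closes with a reaction energy of -35.9 kcal/mol from start to end of the path. One initial conformer lies behind the barrier. The potential approximates ωB97M-V with def2-TZVPD.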